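Bonds to make and break, by label, in `c1cc([C:6]([CH:8]=[C:9]=[O:1])=[O:10])co1.[CH:4]#[CH:5]>>c1cc(-[c:6]2[cH:8][c:9](=[O:1])[cH:5][cH:4][o:10]2)co1`: O10-C4 and C9-C5 are the two to make, and none is cut outright. As drawn, from left to right, this step is a [4+2] cycloaddition of an alpha-oxoketene with an alkyne to a 4H-pyran-4-one.

The oxoketene is `[O:1]=[C:9]=[CH:8][C:6](=[O:10])c1ccoc1`. Its chain runs from the furan ring through C6, a ketone carbon doubly bonded to O10, to C8, which carries one hydrogen and is doubly bonded to C9, and C9 is doubly bonded to O1. The furan ring is attached to C6 through the ring carbon that stands one atom away from the ring oxygen. That ring holds five atoms, and none of them carries a label. The alkyne is `[CH:4]#[CH:5]`, plain acetylene: C4 and C5 are joined by a triple bond, and each carries one hydrogen.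

The chain O10, C6, C8, C9 brings four atoms to the new ring, and the alkyne brings two. O10 is the end of the chain that meets C4, and O10-C4 forms as a new carbon-oxygen bond. C9 is the end that meets C5, and C9-C5 forms as a new carbon-carbon bond. Inside the chain, C6-C8 rises to a double bond, O10-C6 drops to a single bond and C8-C9 drops to a single bond. C4-C5 drops from a triple bond to a double bond.

The product, `[O:1]=[c:9]1[cH:5][cH:4][o:10][c:6](-c2ccoc2)[cH:8]1`, has a new ring of six atoms. In it O10 is a ring oxygen between two carbons, C9 bears O1 as a ring ketone, C6 bears the furan ring, and C8, C5 and C4 bear one hydrogen each.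

Counted from the separated molecules; in this class two molecules meet at the saddle point; all at B3LYP-D3(BJ)/def2-SVP in the gas phase, the geometries and harmonic frequencies too. Vibrations keep half a quantum each even at absolute zero: the zero-point energy; its change on the way to the saddle point goes into the barrier. 14.4 kcal/mol in electronic energy, 15.6 kcal/mol with zero-point energy: a correction of +1.2 kcal/mol. Over 239 counted reactions of the class: a median of +1.0 kcal/mol, +0.7 kcal/mol to +1.3 kcal/mol for four in five. A margin of 0.3 kcal/mol around the electronic barrier plus 1.0 kcal/mol took in at least four in five of these reactions: keep it for a further reaction. Here: 15.4 kcal/mol by the sum, 15.6 kcal/mol by the calculation: 0.2 kcal/mol apart, inside the margin. On the same geometries the more reliable ωB97M-V/def2-TZVP gives this step an electronic barrier of 22.6 kcal/mol.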